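Question: how high is the barrier for the addition of `C=CC(=O)OC` to `COc1ccoc1`, and what must be named along with the number?

Read the structures as drawn. In `CO[c:6]1[cH:2][cH:3]o[cH:4]1` a methoxy group sits on C6, and the ring oxygen joins C3 and C4. In `COC(=O)[CH:9]=[CH2:5]` the ester group sits on C9, while C5 is a plain methylene end. C3-C9 forms and C4-C5 forms, which gives `COC(=O)[C@@H]1C[C@@H]2O[C@H]1C=C2OC`, a bicycle with an oxygen bridge. The reacting atoms make a ring of six atoms at the transition state, which is exo with an s-cis acrylate.

From the structures alone, the forecaster reasoned that the furan would give up its cyclic stabilisation on reacting. It expected such a diene to be sluggish beside an open-chain one, and it thought that the methoxy group should ease the climb somewhat. The forecaster argued that two pi bonds would be traded for sigma bonds, so the reaction energy should be mildly negative.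

Before any energy, the convention: the level is ωB97M-V/def2-TZVP//B3LYP-D3(BJ)/def2-SVP in the gas phase and the energies are given in electronic energy, unless something else is named; a barrier is counted from the separated molecules. For this saddle point the calculation gives a barrier of 15.7 kcal/mol in electronic energy above the separated molecules at ωB97M-V/def2-TZVP//B3LYP-D3(BJ)/def2-SVP in the gas phase. On the height of the climb, the blind forecast of 20.0 kcal/mol for the barrier in electronic energy above the separated molecules at ωB97M-V/def2-TZVP//B3LYP-D3(BJ)/def2-SVP in the gas phase came out 4.3 kcal/mol too high. The product side comes out with a -20.1 kcal/mol reaction energy in electronic energy between the separate, relaxed molecules of the two sides at ωB97M-V/def2-TZVP//B3LYP-D3(BJ)/def2-SVP in the gas phase. The blind forecast of -14.0 kcal/mol for the reaction energy in electronic energy between the separate, relaxed molecules of the two sides at ωB97M-V/def2-TZVP//B3LYP-D3(BJ)/def2-SVP in the gas phase came out 6.1 kcal/mol too high.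

Next, the starting point of the count. The two partners form a complex on their way to the saddle point, and from there one finds a barrier of 18.7 kcal/mol in electronic energy above the complex of the two partners at ωB97M-V/def2-TZVP//B3LYP-D3(BJ)/def2-SVP in the gas phase. At the level of the geometry itself, counted from the complex of the two partners the barrier in electronic energy at B3LYP-D3(BJ)/def2-SVP in the gas phase is 5.6 kcal/mol higher than counted from the separated molecules. The depth of the complex is no sharp number here: in a double-zeta basis close partners borrow each other's basis functions, and that lowers both the complex and the transition state by a few kcal/mol against the separated molecules.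

Finally, the level of theory on the same geometries: on the geometries optimised at B3LYP-D3(BJ)/def2-SVP, the saddle point's and those of the minima on both sides, the barrier in electronic energy above the separated molecules in the gas phase comes to 11.7 kcal/mol at B3LYP-D3(BJ)/def2-SVP, 11.0 kcal/mol at B3LYP-D3(BJ)/6-31G(d), 13.6 kcal/mol at M06-2X/6-311+G(d,p) and 15.7 kcal/mol at ωB97M-V/def2-TZVP. For the second basis, set against B3LYP-D3(BJ)/def2-SVP, B3LYP-D3(BJ)/6-31G(d)//B3LYP-D3(BJ)/def2-SVP moves the barrier, counted from the separated molecules, by 0.7 kcal/mol, which counts as about the same, both in electronic energy in the gas phase. With the other functional, set against B3LYP-D3(BJ)/def2-SVP, M06-2X/6-311+G(d,p)//B3LYP-D3(BJ)/def2-SVP raises the barrier, counted from the separated molecules, by 1.9 kcal/mol, both in electronic energy in the gas phase.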